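Here, class, is what the forecaster saw, and what you see now: `c1(cc(OCc2ccc(nc2)Cl)[c:3](nc1)[Cl:9])OC[C@H]1CCCN1C.C[S-:7]>>n1[c:3]([S:7]C)c(OCc2cnc(cc2)Cl)cc(c1)OC[C@H]1CCCN1C.[Cl-:9]`. The forecaster thought at once of the methanethiolate sulfur S7 going for the ring carbon C3 and pushing out chloride. Read the drawing with me: C3 carries Cl9 in the substrate and S7 in the product, so C3-S7 forms and C3-Cl9 breaks. What happens here is an attack by an anion on a halogen-bearing aromatic carbon.

What could a forecaster make of the ring? The forecaster reasoned that the ring nitrogen beside C3 would activate that carbon, since it could take up negative charge. The two ether oxygens were expected to donate electrons, and that donation should leave the ring only moderately electrophilic. Chloride was expected to be a good leaving group. And what would have to be paid for? The forecaster argued that the charge held on sulfur would have to spread into the ring, and that the ring would pay for the disturbance. The forecaster concluded that the two ether groups would raise the barrier.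

What should the transition state look like? The forecaster pictured a ring carbon close to tetrahedral, with sulfur arriving and chlorine leaving. C3-Cl9 should stretch well past its usual length, and C3-S7 should stay well above its final length.

Now to the calculation. Both energies and geometries stem from OrbMol v2, a neural network potential. For everything below, counting starts at the complex of both partners, in gas-phase free energy (low modes after Grimme, 1 atm and 298 K), save where noted.

How high is the barrier? The calculation arrives at a barrier of 25.5 kcal/mol. The blind forecast of 17.0 kcal/mol for the barrier proved 8.5 kcal/mol too low. And the step as a whole? It comes with a reaction energy that comes to -24.8 kcal/mol between the two end minima, the products lying together as one complex. The barrier rests on a single starting conformer.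

Next, the two bonds. For what comes now, GFN2-xTB provided charges and Wiberg bond orders. Take the bond that breaks. At the transition state you find C3-Cl9 with a bond order of 0.84 at the saddle. The reactant gives you C3-Cl9 at 1.75 Å at the reactant end, and the optimised saddle point shows C3-Cl9 at 1.85 Å in the transition structure. The guess of 2.10 Å for C3-Cl9 was 0.25 Å too long.

What about the bond that forms? The saddle point carries C3-S7 with a bond order of 0.60. The product has C3-S7 measuring 1.77 Å at the product end, and the saddle point has a C3-S7 distance of 2.09 Å at the transition state. The guess of 2.20 Å for C3-S7 lay 0.11 Å too long. The potential mimics ωB97M-V in def2-TZVPD. To agree with DFT on steps of this kind, the energy of the saddle point was lowered by three tenths of a kcal/mol.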